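`C[C:8](=O)[O:6]/[C:1](C)=[C:2](/c1cccnc1)[C:5](C(F)(F)F)=[O:7]`

O7-C8 and O6-C8 are the two bonds to settle in `C[C:8](=O)[O:6]/[C:1](C)=[C:2](/c1cccnc1)[C:5](C(F)(F)F)=[O:7]>>C[C:8](=O)[O:7]/[C:5](C(F)(F)F)=[C:2](/c1cccnc1)[C:1](C)=[O:6]`.

As drawn, from left to right, this step is a 1,5-shift of an acyl group between the two oxygens of an enol ester of a 1,3-dicarbonyl compound.

What is the reactant? On the left, O6 is an ester oxygen. It is joined to C8, the carbonyl carbon of an acetyl group, and to C1, a carbon of the alkene. C1 is double-bonded to C2, and C2 is joined to C5, the carbonyl carbon of a ketone. The oxygen of that ketone is O7.

What is the product? On the right, the roles of the two oxygens have changed places. O7 is now the ester oxygen, joined to C8 and to C5, and C5 is double-bonded to C2. C2 is joined to C1, which is now the carbonyl carbon of a ketone with O6 as its oxygen. Both sides hold the same atoms, and the product is an isomer of the reactant.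

Which bonds change? O7-C8 forms and O6-C8 breaks, and as drawn these are the only bonds that appear or vanish. The acetyl group passes from O6 to O7, from one end of the chain O6, C1, C2, C5, O7 to the other.

What happens inside that chain? Each of its four bonds changes order in the same step. C1-O6 rises to a double bond. C2-C1 drops to a single bond. C5-C2 rises to a double bond. O7-C5 drops to a single bond.

What sits on the reacting atoms? C1 carries a methyl group and C5 carries a trifluoromethyl group, so the two ends of the chain differ. The acetyl group leaves the oxygen on the methyl-bearing carbon and arrives at the oxygen on the carbon that bears the trifluoromethyl group. C2, in the middle of the chain, carries a pyridine ring, attached through a ring carbon that is separated from the ring nitrogen by one further carbon. C8 keeps its methyl group and its carbonyl oxygen on both sides of the reaction.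

A bond's progress is the share made of its change in Wiberg bond order from end to end of the path; the energies, electronic, in the gas phase, at B3LYP-D3(BJ)/def2-SVP, count from the minimum at the reactant end of the path.

13.1 kcal/mol is the barrier, +0.9 kcal/mol the reaction energy.

The saddle point has O7-C8 at 1.77 Å (bond order 0.44) and O6-C8 at 1.77 Å (bond order 0.44).

On the mean the two forming and breaking bonds have come 50% of their way at the saddle point; the 73 steps of its class computed alike show a median of 50%, eight of ten between 49% and 51%: this step lies at that median.

These steps split at their median reaction energy, +0.3 kcal/mol: the half with the lower reaction energies has its saddle points at a median of 50%, the other half at 51%: within a point of each other: in this class the two halves do not part; this step is of the half with the higher reaction energies.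

Three classes, computed alike and ordered by their median reaction energies, each with that median and, behind it, the median of how far the bonds have come at its saddle points: 145 steps of the kind a 1,3-dipolar cycloaddition of an azide to an alkyne: -66.6 kcal/mol, 22%; 415 steps of the kind a 1,3-dipolar cycloaddition of a nitrone to an alkene: -20.9 kcal/mol, 39%; this step's own class, 73 steps: +0.3 kcal/mol, 50%.

In this step's class the bonds have come within one point of the class's median in eight of ten or more of the steps: so much to allow for on a next step of the class.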